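Let us put the step on the board: `CC1(C)[C@@H]2CC=C(/C=C/N=C(Cl)Cl)C[C@@]2(C)C[C@@H:5]([O:3][C:7](C)=[O:9])[C@@H:2]1Cl>>C[C:7]([OH:9])=[O:3].CC1(C)[C@@H]2CC=C(/C=C/N=C(Cl)Cl)C[C@@]2(C)C[CH:5]=[C:2]1Cl`. Look at C2. It carries a chlorine and the hydrogen H2, and one of its ring neighbours is a carbon with two methyl groups. Its other ring neighbour is C5, which carries the acetate through O3. C5 also has one hydrogen of its own and a ring methylene group beside it. In the acetate, O3 is bound to C7, and C7 is double-bonded to O9 and bears a methyl group. On the other ring, a side chain runs through a carbon-carbon double bond to a nitrogen, and that nitrogen is double-bonded to a carbon with two chlorines. This chain is drawn identically on both sides.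

The drawing shows a loss of acetic acid from an acetate.

Now the bookkeeping. Comparing the two sides, O9-H2 forms, O3-C5 breaks and C2-H2 breaks. That makes one bond formed and two broken. C7-O9 becomes single, C7-O3 becomes double, and C5-C2 turns into a double bond. In the acid, O3 is the carbonyl oxygen and O9 carries the former H2. In the product, the chlorine sits on C2, at one end of the new double bond.

So what do we ask? How long are the three bonds at the transition state, and does H2 sit at the same distance from C2 and from O9 there? For reference, the calculation shows an O3-C5 distance of 1.45 Å at the path's start and C2-H2 measuring 1.09 Å at the path's start. The acid on the product side carries O9-H2 at 0.98 Å in the path's last minimum. Now the saddle point itself: the computed structure shows an O9-H2 separation of 1.31 Å and O3-C5 at 2.04 Å and C2-H2 at 1.31 Å at the transition state.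

We want one more measure for each bond, and bond orders are Wiberg's, computed with GFN2-xTB. What do the three bonds on our list carry? The computed structure has O9-H2 with a bond order of 0.36 in the transition state, O3-C5 with a bond order of 0.28 and C2-H2 with a bond order of 0.45. And the three bonds drawn with a new order? Here we read C7-O9 with a bond order of 1.41, C7-O3 with a bond order of 1.49 and C5-C2 with a bond order of 1.36.

That brings us to the height of the step, and we note the setting: gas-phase electronic energy, with barriers counted from the starting minimum. The energies and coordinates were computed with OrbMol v2 (a neural network potential). The potential stands in for ωB97M-V in def2-TZVPD. Every electronic energy carries a correction from a small network taught on like steps at the potential's target DFT level. How high is it? We arrive at a barrier of 46.0 kcal/mol. And where does the step finish? For the whole step we have a reaction energy that comes to 3.7 kcal/mol between the two end minima, where the products stay together as one complex. One starting conformer lies behind the barrier. Zero-point energy is not part of the electronic energies, and a hydrogen moves in this step.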